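Start with me from what is drawn. The reactant is `CC(CN)[N:2]([CH:1]=[O:6])[CH3:9]`. N2 carries three groups: the formyl carbon C1, the methyl carbon C9, and a branched carbon chain that bears a methyl group and an aminomethyl arm. C1 holds the hydrogen H1 and the oxygen O6. C9 holds H9 among its hydrogens.

What leaves, and what stays? The products are carbon monoxide `[O+:6]#[C-:1]`, the imine `CC(CN)[N:2]=[CH2:9]` and dihydrogen `[H][H]`. Read the bonds off one by one. N2-C1 breaks, and the formyl carbon departs with its oxygen. C1-H1 breaks and C9-H9 breaks. H1-H9 forms. C9-N2 rises to a double bond, and C1-O6 rises to a triple bond. The chain with the aminomethyl arm is drawn alike on both sides of the arrow.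

Which atoms have to meet at the saddle point? H1, C1, N2, C9 and H9: there the reacting atoms form a ring of five atoms. The saddle point and the minima on both sides of it were optimised at B3LYP-D3(BJ)/def2-SVP, and every other level named below is a single point on those geometries.

Now you need a convention for the energies: barriers are counted from the minimum at the reactant end of the path; unless something else is named they are given in electronic energy, in the gas phase, at B3LYP-D3(BJ)/def2-SVP.

The open questions are these. How high is the climb for a step that breaks three bonds? And how does that figure move when you keep the geometries and change the level?

Take the shifts, one level after another. What does the first change of level do? In electronic energy in the gas phase, the change from B3LYP-D3(BJ)/def2-SVP to B3LYP/def2-SVP//B3LYP-D3(BJ)/def2-SVP moves the barrier, counted from the minimum at the reactant end of the path, by 0.7 kcal/mol, which counts as about the same. Then comes the second change: in electronic energy in the gas phase, the change from B3LYP-D3(BJ)/def2-SVP to M06-2X/def2-TZVP//B3LYP-D3(BJ)/def2-SVP raises the barrier, counted from the minimum at the reactant end of the path, by 2.5 kcal/mol. And the third change? In electronic energy in the gas phase, the change from B3LYP-D3(BJ)/def2-SVP to ωB97M-V/def2-TZVP//B3LYP-D3(BJ)/def2-SVP raises the barrier, counted from the minimum at the reactant end of the path, by 1.4 kcal/mol.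

With the shifts in hand, you can take in the barriers themselves in that order of levels. According to the calculation, on the geometries optimised at B3LYP-D3(BJ)/def2-SVP, the saddle point's and those of the minima on both sides, the barrier in electronic energy above the minimum at the reactant end of the path in the gas phase comes to 88.8 kcal/mol at B3LYP-D3(BJ)/def2-SVP, 89.5 kcal/mol at B3LYP/def2-SVP, 91.3 kcal/mol at M06-2X/def2-TZVP and 90.2 kcal/mol at ωB97M-V/def2-TZVP.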